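`[CH:1]#[N+:9][NH-:4].C[C:5](C)=[CH:6]C#N`

Two methyl groups sit on C5 of the alkene `C[C:5](C)=[CH:6]C#N`, and C6, its other alkene carbon, bears one hydrogen and a cyano group. The partner `[CH:1]#[N+:9][NH-:4]` carries hydrogen atoms as its sole substituents: one on the terminal carbon C1 and one on the terminal nitrogen N4, with the central nitrogen N9 between them. As drawn, N9 has a formal positive charge, N4 has a formal negative charge, and C1 is joined to N9 by a triple bond. The reaction as drawn is `[CH:1]#[N+:9][NH-:4].C[C:5](C)=[CH:6]C#N>>C[C:5]1(C)[CH:1]=[N:9][NH:4][C@@H:6]1C#N`. As drawn, from left to right, this step is a 1,3-dipolar cycloaddition of a nitrile imine to an alkene.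

Two bonds form in this step, C1-C5 and N4-C6. The terminal carbon of the nitrile imine attaches to the alkene carbon with the two methyl groups, and the terminal nitrogen attaches to the alkene carbon with the cyano group. C5-C6 drops to a single bond, and the triple bond C1-N9 appears as a double bond on the product side. N9 and N4 are joined by a single bond on both sides as drawn. At the saddle point the reacting atoms C1, N9, N4, C6 and C5 form a ring of five atoms.

What is new in the product `C[C:5]1(C)[CH:1]=[N:9][NH:4][C@@H:6]1C#N` is a neutral ring of five atoms, closed by C1-C5 and N4-C6. In it C5 bears both methyl groups, C1 carries its hydrogen and a double bond to N9, N4 carries its hydrogen, and C6 bears a hydrogen and the cyano group, with its configuration defined as drawn.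

Both barriers are electronic energies in the gas phase, counted from the separated molecules, on geometries from B3LYP-D3(BJ)/def2-SVP. This step's barrier is 5.1 kcal/mol at B3LYP-D3(BJ)/def2-SVP and 8.9 kcal/mol at ωB97M-V/def2-TZVP: it moves by +3.8 kcal/mol. Of its class 173 steps are computed alike: for them that move has a median of +3.7 kcal/mol, and eight of ten lie between +3.0 kcal/mol and +5.3 kcal/mol: this step lies inside that span. For a next step of this class computed alike: add the class's median to the barrier at B3LYP-D3(BJ)/def2-SVP and allow for 1.6 kcal/mol: so near the sum came to the barrier at ωB97M-V/def2-TZVP in eight of ten or more of these steps. Held against this step: the sum, 8.8 kcal/mol, lies 0.1 kcal/mol from the barrier at ωB97M-V/def2-TZVP, 8.9 kcal/mol: inside the allowance.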